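Looking at `C[C:6](=O)[O:2]/[C:4](C)=[CH:1]\[C:9](c1ccncc1)=[O:3]>>C[C:6](=O)[O:3]/[C:9](c1ccncc1)=[CH:1]\[C:4](C)=[O:2]`, which bonds have to change, and how far along its path does the saddle point of this step lie?

Start with the bonds that have to be made and broken: O3-C6 forms and O2-C6 breaks. The step drawn here, read from left to right, is a 1,5-shift of an acyl group between the two oxygens of an enol ester of a 1,3-dicarbonyl compound.

Now read the left-hand molecule atom by atom. C6 is the carbonyl carbon of an acetyl group: it carries a methyl group and a doubly bonded oxygen, and its remaining bond goes to O2. That methyl group and that oxygen stay on C6 from end to end, so the acetyl group keeps its own make-up and changes only its partner. O2 is the ester oxygen, and it links the acetyl group to C4. C4 carries a methyl group of its own and has a double bond to C1. C1 bears a single hydrogen and stands in the middle of the chain, joined to C4 on one side and C9 on the other. C9 is a ketone carbon: it has a double bond to O3 and a single bond to a pyridine ring, attached through the ring carbon para to the ring nitrogen.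

So the chain O2, C4, C1, C9, O3 has five atoms, and C6 is attached at one end of it on the left and at the other end on the right.

The chain itself has to be rewritten as well. C4-O2 rises to a double bond, which makes C4 a ketone carbon. C1-C4 drops to a single bond. C9-C1 rises to a double bond. O3-C9 drops to a single bond, which makes O3 the new ester oxygen.

The right-hand molecule is therefore an enol ester too, and the groups beside the reacting atoms have traded places in the pattern of bonds. On the left, the methyl group sits on the enol carbon C4 and the pyridine ring on the ketone carbon C9. On the right, the pyridine ring sits on the enol carbon C9 and the methyl group on the ketone carbon C4.

The two bonds to watch along the path are O3-C6 and O2-C6, both at C6.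

Counted from the minimum at the reactant end of the path, the energies are electronic, at B3LYP-D3(BJ)/def2-SVP in the gas phase; how far a bond has come is measured by the share made of its change in Wiberg bond order from end to end of the path. The step has a barrier of 12.0 kcal/mol and a reaction energy of 0.0 kcal/mol. At the saddle point O3-C6 measures 1.75 Å (bond order 0.46) and O2-C6 measures 1.75 Å (bond order 0.46). The 73 steps of its class, computed alike, have a median of 50% for how far the two forming and breaking bonds have come at the saddle point, and eight of ten lie between 49% and 51%; here it is 50% on the mean: this step lies at that median. These steps split at their median reaction energy, +0.3 kcal/mol: the half with the lower reaction energies has its saddle points at a median of 50%, the other half at 51%: within a point of each other: in this class the two halves do not part; this step is of the half with the lower reaction energies. Beside two other classes computed alike, from the most downhill on, each with its median reaction energy and the median of how far the bonds have come at its saddle points: a 1,3-dipolar cycloaddition of a nitrile ylide to an alkene, 166 steps: -61.9 kcal/mol, 23%; a [3,3]-sigmatropic rearrangement of an allylic imidate to an amide (the Overman type), 90 steps: -19.1 kcal/mol, 45%; this step's class, 73 steps: +0.3 kcal/mol, 50%. Within one point of the median of this step's class: there lie eight of ten or more of its steps, and so much a next step of the class has to allow for. At the more reliable ωB97M-V/def2-TZVP the median reaction energy for the 1,3-dipolar cycloaddition of a nitrile ylide to an alkene would be about -70 kcal/mol in place of -61.9 kcal/mol.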